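How high is the barrier in `N#CC[N:7]=[N+:6]=[N-:3].COC(OC)[C:9]#[CH:4]>>COC(OC)[c:9]1[n:3][n:6][n:7](CC#N)[cH:4]1`, and what does its transition state look like?

On seeing the two structures, the forecaster reasoned that the cyanomethyl group on N7 would pull electron density away from the azide unit. The forecaster judged that the dimethyl acetal group on C9 would withdraw electron density only mildly. The forecaster concluded that neither molecule should be strongly activated and that their orbital gap should be ordinary.

Read the drawing with me before we go on, because everything else hangs on it. N7 carries the cyanomethyl group, so it is the substituted end of the azide chain, and N3 is the free end. C9 carries the dimethyl acetal group, and C4 is the alkyne carbon that keeps its hydrogen. Two bonds must form, N7-C4 and N3-C9, and they close a ring of five atoms: N7, N6, N3, C9 and C4.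

The step drawn here, read from left to right, is a 1,3-dipolar cycloaddition of an azide to an alkyne. Partner A is `N#CC[N:7]=[N+:6]=[N-:3]`, which bears N3, N6 and N7, and partner B is `[CH:4]#[C:9]C(OC)OC`, which bears C4 and C9.

Now back to the reasoning from the structures. The forecaster expected the barrier to sit somewhat above the lower end seen for strongly activated pairs. The forecaster assumed that the complex of the two partners would add some stabilization that must be lost on the way to the saddle point. For the geometry, the forecaster reasoned that the terminal carbon C4 would carry the larger frontier lobe. The forecaster expected N7-C4 to be the shorter forming bond at the transition state and N3-C9 the longer one. The forecaster pictured both distances as still well beyond the ring bonds of the product and the two units as only mildly bent. The forecaster concluded that the transition state should be early.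

Now to the calculation, one question at a time. The saddle point is a true one, with a single imaginary frequency of 385i cm-1.

Take the new bond at the terminal carbon. The optimised structures have an N7-C4 distance of 1.36 Å at the product end of the path and an N7-C4 distance of 2.22 Å at the transition state. The forecast of 2.20 Å for N7-C4 is 0.02 Å shorter than the calculated value and counts as a hit.

Turn next to the new bond at the carbon that bears the acetal. Here the structures have an N3-C9 distance of 1.36 Å at the product end of the path and an N3-C9 distance of 2.16 Å at the transition state. The forecast of 2.30 Å for N3-C9 is 0.14 Å longer than the calculated value and counts as a hit.

Set the two distances side by side. N3-C9 at the transition state, 2.16 Å, is shorter than N7-C4, 2.22 Å. The forecast that N7-C4 would be the shorter of the two forming bonds does not hold. The motion across the saddle point divides between them. N7-C4 makes up 38% of the stretching of the two forming bonds in the imaginary mode, and N3-C9 makes up 62% of the stretching of the two forming bonds in the imaginary mode.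

Distances are one measure, and bonding is another. Bond orders are Wiberg bond orders in the IAO basis and charges are IAO charges, at B3LYP-D3(BJ)/def2-SVP. The saddle point carries an N7-C4 bond order of 0.26 at the transition state and an N3-C9 bond order of 0.29. The bonds of the azide chain and the alkyne stand at an N7-N6 bond order of 1.43, an N6-N3 bond order of 2.15 and a C4-C9 bond order of 2.55. On average the two forming bonds stand at 21% of their change in bond order, with a synchronicity of 0.98 at the transition state. The blind forecast that the transition state would be early holds: this is an early transition state.

Now we can turn to energies, and you need the convention for them. The level is ωB97M-V/def2-TZVP//B3LYP-D3(BJ)/def2-SVP in the gas phase, the energies are given in electronic energy and a barrier is counted from the complex of the two partners, unless something else is named. Reaching the saddle point costs each partner something. The electronic distortion energy of partner A at B3LYP-D3(BJ)/def2-SVP in the gas phase, 17.9 kcal/mol, is larger than that of partner B, 7.1 kcal/mol. Once distorted, the two partners meet with an electronic interaction energy of -12.4 kcal/mol between the two distorted partners at the transition state at B3LYP-D3(BJ)/def2-SVP in the gas phase. Across the whole step, the calculation has a -70.4 kcal/mol reaction energy at ωB97M-V/def2-TZVP//B3LYP-D3(BJ)/def2-SVP in the gas phase, in electronic energy, between the minima at the two ends of the path.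

That leaves the barrier you asked about. One set of structures, the saddle point and the minima on both sides as optimised at B3LYP-D3(BJ)/def2-SVP, gives a barrier in electronic energy above the complex of the two partners in the gas phase of 22.1 kcal/mol at B3LYP-D3(BJ)/def2-SVP, 18.9 kcal/mol at B3LYP/6-31G(d), 25.9 kcal/mol at M06-2X/6-31G(d), 27.5 kcal/mol at M06-2X/def2-TZVP and 24.7 kcal/mol at ωB97M-V/def2-TZVP. The blind forecast of 19.0 kcal/mol for the barrier in electronic energy above the complex of the two partners at ωB97M-V/def2-TZVP//B3LYP-D3(BJ)/def2-SVP in the gas phase lies 5.7 kcal/mol under the calculated value.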